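Study notes, one step, written for later me. The forecaster saw the structures, the bonds that change, the level, the medium and what was asked, and it saw no number of the calculation. So everything it said has to come from the drawing, and I should read that drawing the same way.

The step as drawn: `C[Si](C)(C)C/[CH:3]=[O+:2]/[BH3-:4]>>C[Si](C)(C)C[CH2:3][O:2][BH2:4]`.

The step drawn here, read from left to right, is a hydride shift from boron to carbon in the Lewis adduct of a borane and a carbonyl compound.

In the left structure B4 carries three hydrogens, one of them H4. O2 is bonded to B4 and double-bonded to C3, with the formal positive charge on O2 and the formal negative charge on B4. C3 carries one hydrogen and the trimethylsilylmethyl group. In the right structure the former H4 is bonded to C3, the formal charges are gone, and O2 links C3 and B4 through single bonds. H4-C3 forms, B4-H4 breaks, and C3-O2 drops to a single bond.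

Now the forecaster's line of thought. The forecaster reasoned that the positive oxygen would leave C3 strongly electrophilic and the hydrides on B4 nucleophilic. It pictured H4 moving through a cyclic arrangement of B4, O2, C3 and H4. The forecaster thought that such a cyclic path would carry a penalty. It also argued that a very strong H4-C3 and a strong boron-oxygen bond should more than repay a weaker B4-H4 and a pi bond. The forecaster judged that the silylmethyl group would donate slightly into C3 and should raise the barrier slightly. From there the forecaster guessed a figure for the barrier. The forecaster concluded that a strongly exothermic step should have an early transition state. It assumed that the cyclic transfer would compress both distances toward each other, and it guessed a length for each bond.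

On to the calculation, starting with geometry. Take the bond that breaks: the reactant end of the path has B4-H4 at 1.23 Å at the reactant end of the path, and the transition state has B4-H4 at 1.25 Å at the transition state. The forecast of 1.36 Å for B4-H4 is 0.11 Å longer than the calculated value.

Next the new bond. For H4 and C3 the path ends with H4-C3 at 1.10 Å at the product end of the path. In the optimised saddle structure the calculation has H4-C3 at 2.00 Å at the transition state. The forecast of 1.42 Å for H4-C3 is 0.58 Å shorter than the calculated value.

What motion carries the molecule across? The saddle point has a single imaginary frequency of 273i cm-1. H4-C3 makes up 98% of the stretching of the two forming and breaking bonds in the imaginary mode, and B4-H4 makes up 2% of the stretching of the two forming and breaking bonds in the imaginary mode. The path runs in one stage.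

Now the energies. The level is ωB97M-V/def2-TZVP//B3LYP-D3(BJ)/def2-SVP in the gas phase and the energies are given in electronic energy, unless something else is named; a barrier is counted from the reactant at its lowest located minimum. Across the whole step the balance is a -31.8 kcal/mol reaction energy in electronic energy between the separate, relaxed molecules of the two sides at ωB97M-V/def2-TZVP//B3LYP-D3(BJ)/def2-SVP in the gas phase. The climb from the reactant comes out as a 14.5 kcal/mol barrier in electronic energy above the reactant at its lowest located minimum at ωB97M-V/def2-TZVP//B3LYP-D3(BJ)/def2-SVP in the gas phase. The blind forecast of 11.0 kcal/mol for the barrier in electronic energy above the reactant at its lowest located minimum at ωB97M-V/def2-TZVP//B3LYP-D3(BJ)/def2-SVP in the gas phase lies 3.5 kcal/mol under the calculated value.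

What remains is how far the bonds have come at the saddle point. Charges are IAO charges and bond orders are Wiberg bond orders in the IAO basis, at B3LYP-D3(BJ)/def2-SVP. For the moving atom the calculation has -0.06 e on H4 at the reactant end of the path and -0.02 e on H4 at the transition state. The receiving carbon has 0.28 e on C3 at the reactant end of the path and 0.31 e on C3 at the transition state. The two bonds of the transfer show a bond order of 0.09 for H4-C3 and a bond order of 0.84 for B4-H4. Around oxygen the saddle structure has a bond order of 1.40 for C3-O2 and a bond order of 0.61 for B4-O2. H4-C3 has made 9% of its change in bond order, and B4-H4 has made 14% of its change in bond order. The two forming and breaking bonds have made 12% of their change in bond order on average. Concerning the position along the path, the blind forecast that the transition state would be early holds: this is an early transition state.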